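How does this step run, bond by bond: `CC[C:6]1=[C:7](c2ccccc2)[O:1][C:8](=[O:5])[C:10]1=[O:2]>>CC[C:6]([C:7](c1ccccc1)=[O:1])=[C:10]=[O:2].[C-:8]#[O+:5]`?

Let us begin with what the drawing itself tells us. Take the left side. The ring has five atoms: O1, C8, C10, C6 and C7. C7 carries the phenyl group and is bonded to O1. C6 carries the ethyl group and is joined to C7 by the ring double bond. C10 is a ketone carbon with O2 on it, and it is bonded to C6. C8 is a carbonyl carbon with O5 on it, and it is bonded to both O1 and C10.

Now the right side, where `CC[C:6](=[C:10]=[O:2])[C:7](=[O:1])c1ccccc1` stands beside `[C-:8]#[O+:5]`. The atoms C8 and O5 have left as a molecule of their own, so two bonds break: O1-C8 and C8-C10. In the open chain O1-C7 rises to a double bond, C6-C7 drops to a single bond, and C10-C6 rises to a double bond; in the molecule that leaves, C8-O5 rises to a triple bond.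

As drawn, from left to right, this step is a loss of carbon monoxide from a furan-2,3-dione to an alpha-oxoketene.

What could one foresee from the structures alone? The forecaster reasoned that C8-C10 would go first, because it judged a bond between two carbonyl carbons to be weak. O1-C8 was thought to be a stiffer ester bond that would snap only after C8 had begun to take on the character of carbon monoxide. The forecaster expected a path in two stages, with C8-C10 cleavage in the first and O1-C8 cleavage in the second. It expected a transition state midway along the reorganisation. The forecaster reasoned that two sigma bonds breaking with no nucleophile to help would set the height of the climb.

Now let us walk along the path from the reactant end. The level is B3LYP-D3(BJ)/def2-SVP in the gas phase and the energies are given in electronic energy, unless something else is named; a barrier is counted from the minimum at the reactant end of the path. By bond order is meant the Wiberg bond order in the IAO basis, by charge the IAO charge.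

Keep your eye on C8 and its two ring bonds: at 1% of the stretch of the path in which the bonds change the electronic energy at B3LYP-D3(BJ)/def2-SVP in the gas phase is 8.4 kcal/mol above the minimum at the reactant end of the path, with O1-C8 at 1.45 Å (bond order 0.91), C8-C10 at 1.62 Å (0.84).

Where on this stretch does the transition state lie? The transition state comes at 51% of the stretch of the path in which the bonds change. The blind forecast that the transition state would be central does not hold: the two breaking bonds have made 71% of their change in bond order at the transition state, on average: by that measure (under 40% early, over 60% late) it is late; where it lies on the way, in per cent of the stretch, is another measure.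

How high is the climb? The calculation gives a barrier in electronic energy above the minimum at the reactant end of the path at ωB97M-V/def2-TZVP//B3LYP-D3(BJ)/def2-SVP in the gas phase that comes to 33.6 kcal/mol. Beside it stands a barrier in electronic energy above the minimum at the reactant end of the path at B3LYP-D3(BJ)/def2-SVP in the gas phase that comes to 35.6 kcal/mol. The blind forecast of 35.0 kcal/mol for the barrier in electronic energy above the minimum at the reactant end of the path at B3LYP-D3(BJ)/def2-SVP in the gas phase lies 0.6 kcal/mol under the calculated value and counts as a hit.

Do O1-C8 and C8-C10 go together, or one after the other? The blind forecast that C8-C10 would change before O1-C8 along the path does not hold: along the path C8-C10 lags behind O1-C8. Taking each bond on its own, O1-C8 reaches half of its change at 26% of the stretch of the path in which the bonds change, and C8-C10 reaches half of its change at 43% of that stretch. At the transition state, O1-C8 is further along than C8-C10.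

As to the shape of the whole path, the blind forecast that the path would run in two stages does not hold: the path has a single stage.

Now look at C8 again, with its two bonds: at 99% of the stretch of the path in which the bonds change the electronic energy at B3LYP-D3(BJ)/def2-SVP in the gas phase is 30.8 kcal/mol above the minimum at the reactant end of the path, with O1-C8 at 2.49 Å (bond order 0.07), C8-C10 at 2.71 Å (0.04). At 99% of that stretch the path is not yet at its end: the energy there lies 5.6 kcal/mol above the minimum at the product end of the path. The step has a 25.2 kcal/mol reaction energy in electronic energy between the minima at the two ends of the path at B3LYP-D3(BJ)/def2-SVP in the gas phase. B3LYP-D3(BJ)/def2-SVP puts this step's reaction energy too high: on the same geometries ωB97M-V/def2-TZVP gives +17.2 kcal/mol.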